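The part that moves in this discussion is a bond joining aromatic rings, and each molecule below carries such a bond between substituted partners. In each the step is a biaryl-type turn through the plane. The drawings are read first for the atoms flanking that bond, the atoms that must pass each other during the turn. Behind geometries and energies stands a neural network potential named OrbMol v2.

The set opens with `C[O:7][c:4]1n(-c2ccccc2)n[c:8](C)[c:3]1-[c:1]1[cH:2]sc2cccc[c:6]21`, case A, a pyrazole with a phenyl group on nitrogen, whose carbon C3 is bonded to C1 of a benzothiophene. The sulfur of that ring sits next to C2, and O7 is the methoxy oxygen. Around C3-C1 of case A, C8 bears a methyl group, C4 bears a methoxy group, C2 bears a hydrogen and C6 belongs to a fused ring. Going through the plane brings C4 of case A past C2 and C8 past C6.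

Next comes `CO[c:11]1cc(OC(F)F)c[cH:9][c:10]1-[n:14]1[c:15]2nc(C)nc(NC(C3CC3)C3CC3)c2n[c:16]1[CH3:13]`, case B, a purine whose ring nitrogen N14 is bonded to C10 of a benzene ring. That benzene ring also carries a difluoromethoxy group opposite C10, and the purine carries a dicyclopropylmethyl amino group. H13 belongs to the methyl group on C16, and H9 sits on C9. Around N14-C10 of case B, C15 belongs to a fused ring, C16 bears a methyl group, C9 bears a hydrogen and C11 bears a methoxy group. At the transition state C16 of case B faces C9 and C15 faces C11.

The set closes with `Cc1nc(-c2cc[cH:18][c:19](-[c:22]3[c:17](C)ccc[c:20]3[CH3:23])[c:24]2[O:21]C)[nH]c1C`, case C, a biphenyl in which the methoxy-bearing ring also holds a dimethylimidazole. H23 belongs to the methyl group on C20, and O21 is the methoxy oxygen on C24. Around C19-C22 of case C, C24 bears a methoxy group, C18 bears a hydrogen, C17 bears a methyl group and C20 bears a methyl group. Going through the plane brings C24 of case C past C20 and C18 past C17.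

How do the barriers rank across the set?

The scale is gas-phase electronic energy, from the starting form. The computation shows a 9.2 kcal/mol barrier for case A. One starting conformer of each molecule was followed. The twist of one ring against the other of case A is about 70° in the form it leaves, 2° at the saddle and about 70° in the form it reaches. O7-C4 of case A turns as well on the way. At the transition state, where C4 of case A meets C2, O7···H2 is down to 2.14 Å. The end of case A lies 1.4 kcal/mol above the start.

The next path crosses a 24.1 kcal/mol barrier for case B. At the transition state the twist of one ring against the other of case B comes to 1°; it is about 75° in the form it leaves and about 75° in the form it reaches. Where C16 of case B passes C9, the nearest approach is H13···H9 at 1.88 Å. End minus start of case B comes to 0.2 kcal/mol, and the two count as level.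

The last path climbs to a saddle point 33.6 kcal/mol above the start for case C. In the form it leaves the twist about C19-C22 of case C is about 70°, at the transition state 9°, in the form it reaches about 70°. At the transition state, where C24 of case C meets C20, O21···H23 is down to 2.29 Å. The end of case C lies at 0.0 kcal/mol against the start, which counts as level.

Each molecule has one located transition state here, and others may exist. With each path followed to its end, the barriers can be set side by side. Ranked by rising barrier: case A, case B, case C. Remote groups appear in all of these drawings: the phenyl group of case A, the dicyclopropylmethyl amino group of case B and the dimethylimidazole of case C. These molecules differ in more than the groups beside the axis. A last word concerns the origin of the energies. The potential approximates ωB97M-V in def2-TZVPD.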